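I read the drawing: `c1cc(cc2c1n(c(c2-c1ccc[nH]c1=O)C(O)=O)Cc1cc(N)ncc1)[C:8]#[CH:9].c1c(ccc(C[N:7]=[N+:5]=[N-:2])c1)F>>[n:7]1(Cc2ccc(F)cc2)[n:5][n:2][c:8]([cH:9]1)-c1cc2c(n(Cc3cc(N)ncc3)c(c2-c2c([nH]ccc2)=O)C(=O)O)cc1`. C8 and C9 belong to the substrate. C8 sits on the benzene ring of the fused core, and C9 carries one hydrogen. N7, N5 and N2 belong to the fluorobenzyl azide. N7 carries the methylene of the fluorobenzyl group. N5 is the central nitrogen with the formal positive charge, and N2 is the terminal nitrogen with the formal negative charge. The carboxylic acid, the pyridone ring and the aminopyridine are bonded elsewhere on the substrate.

This is a cycloaddition of an azide to a terminal alkyne that gives the 1,4-triazole.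

So C9-N7 forms, and C8-N2 forms. The product holds a new five-membered ring. That much is plain from the drawing, and now I have questions. How long are the two new contacts at the saddle point? Are they equal? How much bond does each carry there? What do the bonds of the alkyne and the azide look like in that picture? Which partner gives charge? How high does the barrier lie? Structures and energies come from OrbMol v2, a neural network potential. The potential mimics ωB97M-V/def2-TZVPD. A small network trained on related steps at the potential's target DFT level corrected geometries and energies alike.

I take the lengths now. C9-N7 at the transition state, 2.07 Å, is shorter than C8-N2, 2.19 Å. Beside that picture I set the product, with C9-N7 at 1.35 Å at the product end and C8-N2 measuring 1.36 Å in the path's last minimum.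

Next I want bond orders. Wiberg bond orders and charges come from GFN2-xTB. The two new contacts show a bond order of 0.30 for C9-N7 in the transition state and a bond order of 0.26 for C8-N2. I turn to the alkyne, where I find a bond order of 2.51 for C9-C8. The azide has a bond order of 1.43 for N7-N5 and a bond order of 2.11 for N5-N2.

Which way does charge go? The substrate has given up electron density at the saddle point, and the fluorobenzyl azide has taken up electron density at the transition state.

Now the energy. Barriers count from the complex of both partners, as gas-phase electronic energy. How high is this step? The computation gives a 30.8 kcal/mol barrier. And the balance of the whole step? I write down a -62.7 kcal/mol reaction energy, from the first minimum to the last. The barrier counts from one arrangement and conformer of the partners, and a lower one is not ruled out.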